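The opening thought on seeing `COC/[CH:8]=[CH:3]\[CH2:2][O:6][C:1]#[N:5]>>COC[C@H:8]([CH:3]=[CH2:2])[N:5]=[C:1]=[O:6]` is about the cyanate group on the left, which ends up as an isocyanate group on the right. The forecaster reasoned that an isocyanate group should be far more stable than a cyanate group. The forecaster argued that turning the carbon-nitrogen triple bond into a cumulated group attached through nitrogen should gain much in bonding energy.

The step drawn here, read from left to right, is a [3,3]-sigmatropic rearrangement of an allylic cyanate or thiocyanate to an isocyanate or isothiocyanate.

Reading the drawing atom by atom helps. On the left, O6 sits on the methylene carbon C2 and also carries C1, and C1 is triply bonded to N5. C2 is joined to C3, and C3 is doubly bonded to C8 in a cis alkene. C8 bears the methoxymethyl group. On the right, N5 stands on C8, and C1 is doubly bonded to both N5 and O6. The carbon chain now ends in a vinyl group, and C8 has become a stereocentre carrying hydrogen, nitrogen, the vinyl group and the methoxymethyl group. So N5-C8 forms and O6-C2 breaks. C2-C3 rises to a double bond, C3-C8 drops to a single bond, and C1-O6 rises to a double bond. The reacting atoms form a ring of six atoms at the transition state: O6, C2, C3, C8, N5 and C1.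

From the driving force the forecaster turned to the shape of the saddle point. The forecaster reasoned that a strongly downhill step of this kind should have an early transition state resembling the reactant. The breaking O6-C2 bond should then be only modestly stretched, and the forming N5-C8 bond should still be long. The forecaster judged that the methoxymethyl group should help slightly at C8 and hinder slightly in the cyclic arrangement, and that these effects should roughly cancel. That would leave a barrier close to that of a simple allyl cyanate. The forecaster concluded with one figure for the barrier and one length for each of the two bonds.

Now to the calculation. For the energies, unless the sentence names something else, read every energy as electronic energy at PBE0-D3(BJ)/def2-TZVP on geometries from B3LYP-D3(BJ)/def2-SVP in the gas phase and every barrier as measured from the minimum at the reactant end of the path.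

The next question is how high the climb is. One set of structures, the saddle point and the minima on both sides as optimised at B3LYP-D3(BJ)/def2-SVP, gives a barrier in electronic energy above the minimum at the reactant end of the path in the gas phase of 14.8 kcal/mol at B3LYP-D3(BJ)/def2-SVP, 22.4 kcal/mol at M06-2X/6-31G(d), 18.9 kcal/mol at ωB97M-V/def2-TZVP, 21.2 kcal/mol at ωB97X-D/def2-SVP and 16.2 kcal/mol at PBE0-D3(BJ)/def2-TZVP. The blind forecast of 23.0 kcal/mol for the barrier in electronic energy above the minimum at the reactant end of the path at PBE0-D3(BJ)/def2-TZVP//B3LYP-D3(BJ)/def2-SVP in the gas phase turned out 6.8 kcal/mol too high. For the whole step there is a reaction energy of -31.4 kcal/mol at PBE0-D3(BJ)/def2-TZVP//B3LYP-D3(BJ)/def2-SVP in the gas phase, in electronic energy, between the minima at the two ends of the path.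

The surroundings come next, as a continuum around the molecule. At B3LYP-D3(BJ)/def2-SVP, in electronic energy, the SMD (solvation model based on density) continuum model of toluene in place of the gas phase lowers the barrier, counted from the reactant at its lowest located minimum, by 1.1 kcal/mol, and at B3LYP-D3(BJ)/def2-SVP, in electronic energy, the SMD (solvation model based on density) continuum model of acetonitrile in place of the gas phase lowers the barrier, counted from the reactant at its lowest located minimum, by 2.4 kcal/mol.

Now the structure at the saddle point, bond by bond, beginning on the oxygen side of the ring. The bond that breaks starts from an O6-C2 distance of 1.48 Å at the reactant end of the path and stands at an O6-C2 distance of 2.01 Å at the transition state. The forecast of 1.90 Å for O6-C2 turned out 0.11 Å too short, which counts as a hit.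

On the nitrogen side, the new bond comes to an N5-C8 distance of 1.44 Å at the product end of the path, and the saddle point has an N5-C8 distance of 2.44 Å at the transition state. The forecast of 2.25 Å for N5-C8 turned out 0.19 Å too short.

How far have the bonds come at that point? For this question, charges are IAO charges and bond orders are Wiberg bond orders in the IAO basis, at B3LYP-D3(BJ)/def2-SVP. The two bonds drawn as changing show N5-C8 with a bond order of 0.17 at the transition state and O6-C2 with a bond order of 0.36. Around C1 stand C1-O6 with a bond order of 1.50 and N5-C1 with a bond order of 2.40. Along the three-carbon chain stand C2-C3 with a bond order of 1.40 and C3-C8 with a bond order of 1.54.

The atoms at the ends of those two bonds can be read in pairs. The oxygen pairs O6 with a charge of -0.29 e at the reactant end of the path with O6 with a charge of -0.38 e at the transition state. The nitrogen pairs N5 with a charge of -0.32 e at the reactant end of the path with N5 with a charge of -0.40 e at the transition state. The carbon at the breaking bond pairs C2 with a charge of -0.04 e at the reactant end of the path with C2 with a charge of -0.10 e at the transition state. The carbon at the forming bond pairs C8 with a charge of -0.11 e at the reactant end of the path with C8 with a charge of -0.01 e at the transition state.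

Bond orders also give a percentage for each of the two bonds. O6-C2 has made 57% of its change in bond order, and N5-C8 has made 17% of its change in bond order. On the timing of the two, along the path N5-C8 lags behind O6-C2, and the path runs in one stage. On average the two forming and breaking bonds stand at 37% of their change in bond order at the transition state. The blind forecast that the transition state would be early holds: the saddle point is early.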